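The trifluoromethyl member is drawn as `C[C:6](C)([S@+:5]([CH2-:4])[C:8](F)(F)F)[CH3:9]>>F[C:8](F)(F)[S:5][CH3:4].C[C:6](C)=[CH2:9]`, and the 4-cyanophenyl member as `C[C:6](C)([S@@+:5](c1ccc(C#N)cc1)[CH2-:4])[CH3:9]>>N#Cc1ccc([S:5][CH3:4])cc1.C[C:6](C)=[CH2:9]`. Taken from left to right as drawn, each of the two reactions is an alpha',beta elimination of a free sulfonium ylide over five centres, the ylide carbon taking the beta hydrogen, giving an alkene and a sulfide.

Both reactions share one reacting framework: a tert-butyl group on S5, with C6 as its central carbon and C9 as the methyl carbon that bears H9, and a methylene carbon C4 on S5. On each left-hand side stands one molecule, in which C4 carries a formal negative charge and S5 a formal positive charge, and S5 bears three carbon substituents. On each right-hand side stand two molecules: a sulfide, with a methyl group made up of C4 and H9 on S5, and the alkene `[CH2:9]=[C:6](C)C`, which contains C6 and C9. The right-hand side has one new bond, as H9-C4 forms. H9-C9 and C6-S5 break, and C9-C6 rises to a double bond. The formal charges on C4 and S5 are gone.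

The one changed group is the trifluoromethyl group in the trifluoromethyl member and the 4-cyanophenyl group in the 4-cyanophenyl member. On both sides it sits directly on S5, an atom whose bonds change. In the trifluoromethyl member, its carbon C8 is bonded to S5 and bears the three fluorine atoms. In the 4-cyanophenyl member, a ring carbon is bonded to S5, and the cyano group stands further off, para to that carbon.

Either member's reaction energy is a difference between the separate, relaxed molecules of the two sides: right-hand side less left-hand side; the structures of reactants and products were optimised once, at B3LYP-D3(BJ)/def2-SVP, and both levels use them; a difference of 1.0 kcal/mol or less is too close to call; above that, the lower reaction energy is the more negative or less positive one; gas phase and electronic energy are common to the four reaction energies. The trifluoromethyl member's reaction energy at B3LYP/def2-SVP amounts to -42.6 kcal/mol, the 4-cyanophenyl member's to -44.8 kcal/mol; the difference comes to 2.2 kcal/mol, and the lower value belongs to the 4-cyanophenyl member. The trifluoromethyl member has a reaction energy of -33.8 kcal/mol at B3LYP-D3(BJ)/def2-SVP, the 4-cyanophenyl member one of -34.2 kcal/mol; the two differ by 0.4 kcal/mol: too close to call. The difference, the 4-cyanophenyl member's reaction energy less the trifluoromethyl member's, is what a formal exchange would cost or give: the 4-cyanophenyl member's reaction forwards together with the trifluoromethyl member's backwards. The trifluoromethyl member's reaction energy shifts by +8.8 kcal/mol between B3LYP/def2-SVP and B3LYP-D3(BJ)/def2-SVP; the 4-cyanophenyl member's shifts by +10.6 kcal/mol; that takes the difference from -2.2 kcal/mol to -0.4 kcal/mol: a change of 1.8 kcal/mol. Within the class (45 counted pairs from 38 reactions), 0.6 kcal/mol is the median size of a difference's change, 9.6 kcal/mol that of a reaction energy's shift; in eight pairs out of ten the change is 1.4 kcal/mol or less; a lower member is named at B3LYP/def2-SVP in 35 pairs; at B3LYP-D3(BJ)/def2-SVP that member stays lower in 32, gives way in none, and the call is too close in 3; this pair was itself counted for the class. If a further pair from the class is to be judged, the difference at B3LYP-D3(BJ)/def2-SVP can be put equal to the one at B3LYP/def2-SVP, a rule that is off by 1.4 kcal/mol or less eight times out of ten; the lower member stays the lower in 32 of 35 pairs that can be ranked; one reaction energy alone shifts by 9.6 kcal/mol in the median, at least double the 0.6 kcal/mol of a difference; what is measured is the change of level, not the error of either level. For this pair the rule is off by 1.8 kcal/mol, a miss outside the 1.4 kcal/mol that covers eight pairs in ten; the 4-cyanophenyl member lies lower at B3LYP/def2-SVP, while at B3LYP-D3(BJ)/def2-SVP no lower member can be named.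

How often such an estimate holds was counted on some computed cases of the class; for further cases it may hold less often.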